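Note to self, one pair to keep straight. The methoxycarbonyl member: `COC(=O)[CH:8]=[N+:1]=[N-:2].C[C:3]#[C:5]Br>>COC(=O)[C@H:8]1[N:1]=[N:2][C:3](C)=[C:5]1Br`. The 4-methoxyphenyl member: `COc1ccc([CH:8]=[N+:1]=[N-:2])cc1.C[C:3]#[C:5]Br>>COc1ccc([C@H:8]2[N:1]=[N:2][C:3](C)=[C:5]2Br)cc1`.

As drawn, from left to right, either reaction is a 1,3-dipolar cycloaddition of a diazo compound to an alkyne.

What stays the same in both: the alkyne partner `C[C:3]#[C:5]Br`, a three-carbon alkyne with a methyl group on C3 and a bromine on C5, and the diazo unit of C8, N1 and N2, with a formal plus on N1 and a formal minus on N2. In each diazo compound, C8 carries one hydrogen and one further group. Two bonds form in both reactions: C8-C5 and N2-C3. Neither drawing has a bond that breaks outright, and every atom of the two starting molecules ends up in the product. C8-N1 drops to a single bond, and C5-C3 goes from triple to double. N1-N2 is drawn double on both sides.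

The one group that differs sits directly on C8, an atom that takes on a new bond. In the methoxycarbonyl member the diazo compound is methyl diazoacetate: the group is a methyl ester, bonded to C8 through its carbonyl carbon. In the 4-methoxyphenyl member the group is a benzene ring, bonded to C8 through one ring carbon, with a methoxy group on the ring carbon para to that attachment. Each product is a five-membered ring of C8, N1, N2, C3 and C5, with a methyl group on C3, a bromine on C5, and on C8 a hydrogen and the varied group. C8 is drawn as a stereocentre.

Both levels use one set of geometries, optimised at B3LYP-D3(BJ)/def2-SVP; which barrier is the lower is said only for gaps over 1.0 kcal/mol; both members' barriers are counted from the separated molecules; all barriers here are electronic energies in the gas phase.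

At B3LYP-D3(BJ)/def2-SVP the calculation gives 16.3 kcal/mol for the methoxycarbonyl member and 11.3 kcal/mol for the 4-methoxyphenyl member; the gap is 5.0 kcal/mol, and the lower barrier is the 4-methoxyphenyl member's.

The methoxycarbonyl member's barrier stands at 19.1 kcal/mol and the 4-methoxyphenyl member's at 13.2 kcal/mol at B3LYP-D3(BJ)/def2-TZVP: the two lie 5.9 kcal/mol apart, and the 4-methoxyphenyl member has the lower barrier.

With the change of level the methoxycarbonyl member's barrier moves by +2.8 kcal/mol and the 4-methoxyphenyl member's by +1.9 kcal/mol; the 4-methoxyphenyl member's barrier less the methoxycarbonyl member's makes a gap of -5.0 kcal/mol before the change and of -5.9 kcal/mol after, a move of 0.9 kcal/mol.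

For the 327 pairs counted in this class, which 313 reactions make up, by size, the median move is 2.4 kcal/mol for a barrier and 0.4 kcal/mol for a gap, and eight gaps of ten move by 1.0 kcal/mol or less; counted over the 226 pairs whose gap is called at B3LYP-D3(BJ)/def2-SVP: the same order at B3LYP-D3(BJ)/def2-TZVP in 201, the other order in 1, too close to call in 24; the count takes in this pair too.

Turning to a further pair of the class, the gap at B3LYP-D3(BJ)/def2-SVP carries over to B3LYP-D3(BJ)/def2-TZVP as it is, within 1.0 kcal/mol in eight cases of ten; a barrier by itself moves by 2.4 kcal/mol in the median, at least twice as far as a gap (0.4 kcal/mol); these numbers leave aside how near either level comes to the truth.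

Here the gap moves by 0.9 kcal/mol, which is within the allowance of 1.0 kcal/mol; and the order stands: the lower barrier is the 4-methoxyphenyl member's at B3LYP-D3(BJ)/def2-SVP and at B3LYP-D3(BJ)/def2-TZVP.

How often such an estimate holds was counted on some computed cases of the class; for further cases it may hold less often.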